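The bond to be made in `[H]/N=C1\N=[C:4](C)[O:5][CH:7]1[O:3]C>>[H]/N=C(\N=[C:4](\C)[O:3]C)[CH:7]=[O:5]` is C4-O3, the bonds to be broken are C4-O5 and C7-O3, and C7-O5 becomes a double bond. In this step a carbon-oxygen bond forms, two carbon-oxygen bonds break and a carbon-oxygen single bond becomes a double bond; the steps of its class, steps that start from one molecule, taken from two public data sets and computed anew, all share this pattern of bonds between the same elements. For the class it counts which bonds change and which of them share an atom, nothing else in the molecule; no member has more than 10 non-hydrogen atoms. The reactant is a single neutral molecule built on a five-membered ring of O5, C4, a ring nitrogen, an unlabelled carbon and C7. C4 carries a methyl group, a double bond to the ring nitrogen and a single bond to O5. C7 carries one hydrogen, a methoxy group through O3, and single bonds to O5 and to the unlabelled ring carbon, which bears an imino group outside the ring. O3 passes from C7 to C4 and takes its methyl group along, while O5, the ring oxygen, leaves C4 and stays on C7. At the saddle point the reacting atoms form a ring of four atoms. The product has no ring: C7 is an aldehyde carbon bearing O5 and its hydrogen, and C4 bears the methyl group, the methoxy group and a double bond to the nitrogen, which links it to the imino carbon. B3LYP-D3(BJ)/def2-SVP, gas phase, for energies, geometries and harmonic frequencies alike; in this class one molecule passes through the saddle point, and both barriers count from the minimum at the reactant end of the path. The zero-point energy is the vibrational energy left at absolute zero; the saddle point's share less the starting point's is added to the electronic barrier. -3.1 kcal/mol: that is the correction of this step, whose barrier is 72.6 kcal/mol in electronic energy and 69.5 kcal/mol with zero-point energy. Among 110 steps of this class the correction runs from -3.4 kcal/mol to -1.6 kcal/mol in four cases of five, with -2.7 kcal/mol as its median; the step told here lies inside that range. To estimate a further step of this class, take 2.7 kcal/mol off its electronic barrier and expect to be within 1.1 kcal/mol, as for at least four in five counted steps. Here: 69.9 kcal/mol with the median correction, 69.5 kcal/mol by the calculation: 0.4 kcal/mol apart, inside the margin.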